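At the reactant end of the path two separate molecules lie side by side: the azide `N#CC[N:3]=[N+:4]=[N-:9]`, whose three nitrogen atoms N3, N4 and N9 form a chain that is tied through N3 to a methylene carbon bearing a cyano group, and the alkyne `COC(=O)[C:8]#[C:1]C(F)(F)F`, in which C8 bears the methyl ester group and C1 the trifluoromethyl group. The product `COC(=O)[c:8]1[n:9][n:4][n:3](CC#N)[c:1]1C(F)(F)F` is a five-membered ring. In it N3 is joined to C1 and N9 to C8, so the nitrogen that carries the cyanomethyl group ends up next to the carbon that carries the trifluoromethyl group. Read from the drawings, N3-C1 forms and N9-C8 forms, while the triple bond C1-C8 becomes a ring bond of the triazole.

Several things are left open by the drawings. How high is the climb to the saddle point? Where on the path does that saddle point lie? How far apart do the atoms of the two new bonds stand at the start of the stretch, and how far apart near its end? Does any intermediate interrupt the way?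

Two conventions are needed for what comes next. For the energies, energies are given in electronic energy at B3LYP-D3(BJ)/def2-SVP in the gas phase, unless something else is named, and a barrier is counted from the complex of the two partners. For the bonds, bond orders are Wiberg bond orders in the IAO basis.

The place to begin looking is the pair of gaps between the ends of the azide chain and the two alkyne carbons. In the computed path, at 3% of the stretch of the path in which the bonds change the electronic energy at B3LYP-D3(BJ)/def2-SVP in the gas phase is 9.5 kcal/mol above the complex of the two partners, with N3-C1 at 2.37 Å (bond order 0.10), N9-C8 at 2.66 Å (0.05).

Moving on toward the product, the matter of interest is the position of the energy maximum within the stretch. The calculation finds that the transition state comes at 36% of the stretch of the path in which the bonds change. On the scale of bond change, judged by how far the bond changes have come, the transition state is early. The height of this maximum is the next number to ask for. Along the path itself the saddle point corresponds to a barrier in electronic energy above the complex of the two partners at B3LYP-D3(BJ)/def2-SVP in the gas phase that comes to 15.2 kcal/mol. A single-point evaluation on the same geometry yields a barrier in electronic energy above the complex of the two partners at ωB97M-V/def2-TZVP//B3LYP-D3(BJ)/def2-SVP in the gas phase that comes to 18.6 kcal/mol.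

Beyond the saddle point each of the two new bonds can be followed to its midpoint. For the bond at the trifluoromethyl-bearing carbon, N3-C1 is half changed at 58% of the stretch of the path in which the bonds change. For the bond at the ester-bearing carbon, N9-C8 is half changed at 62% of that stretch. On the question of an intermediate, the path runs in one stage.

What remains is to inspect the ring close to the product end, where the same two distances and the energy relative to the starting complex can be read again. There, at 76% of the stretch of the path in which the bonds change the electronic energy at B3LYP-D3(BJ)/def2-SVP in the gas phase is 14.1 kcal/mol below the complex of the two partners, with N3-C1 at 1.65 Å (bond order 0.90), N9-C8 at 1.72 Å (0.90).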